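The bonds that have to be made and broken can be read off the labels of this reaction: `FC(F)(F)[C:2]1=[C:4](c2ccccc2)[CH2:7][N:5]=[N:1][CH2:6]1>>FC(F)(F)[C:2]([C:4](c1ccccc1)=[CH2:7])=[CH2:6].[N:5]#[N:1]`.

As drawn, from left to right, this step is a retro-Diels-Alder loss of dinitrogen from a 3,6-dihydropyridazine to a diene.

What is the reactant? It is a six-membered ring of four carbon atoms and two nitrogen atoms, running C2, C4, C7, N5, N1, C6 and back to C2. It has two double bonds in the ring, one between C2 and C4 and one between N1 and N5.

What sits at the reacting atoms? C2 bears the trifluoromethyl group and C4 bears the phenyl group, so the two carbons of the ring double bond carry different substituents. C6 and C7 are methylene carbons: C6 lies between C2 and N1, and C7 lies between C4 and N5. N1 and N5 carry no substituent, only their ring bonds.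

Which bonds break? Two do, C7-N5 and C6-N1, the two carbon-nitrogen single bonds of the ring. No bond forms between atoms that are unbonded in the reactant.

What is new in the products? The ring is open, and two molecules stand where there was one. C7-C4 rises to a double bond and C2-C6 rises to a double bond, so C6 and C7 are now the methylene ends of the diene `[CH2:7]=[C:4]([C:2](=[CH2:6])C(F)(F)F)c1ccccc1`. C4-C2 drops to a single bond, and it links the two new double bonds. N1 and N5 form dinitrogen, `N#N`, with a triple bond between them.

Both barriers are electronic energies in the gas phase, counted from the reactant at its lowest located minimum, on geometries from B3LYP-D3(BJ)/def2-SVP.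

At B3LYP-D3(BJ)/def2-SVP this step's barrier is 10.9 kcal/mol, at B3LYP-D3(BJ)/def2-TZVP 9.2 kcal/mol: a move by -1.7 kcal/mol. Among the 326 steps of its class computed alike the median move is -1.7 kcal/mol; between -2.0 kcal/mol and -1.2 kcal/mol lie eight of ten: this step lies inside that span. In eight of ten or more of these steps the class's median, added to the barrier at B3LYP-D3(BJ)/def2-SVP, gave the barrier at B3LYP-D3(BJ)/def2-TZVP to within 0.5 kcal/mol: on a next step of the class computed alike allow for that much. Tried on this step: 9.2 kcal/mol expected, 9.2 kcal/mol found at B3LYP-D3(BJ)/def2-TZVP: off by 0.0 kcal/mol, inside the allowance.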